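`C1CC1[C@@H:2]1[O:5][CH2:1]1`

C2-H1 has to form, while C1-H1 and C2-C1 have to break, in the reaction `C1CC1[C@@H:2]1[O:5][CH2:1]1>>C1CC1[CH2:2][O+:5]=[CH-:1]`. The steps classed with this one are steps that start from one molecule, taken from two public data sets and computed anew; they share one pattern of bonds with it: a carbon-hydrogen bond forms, a carbon-carbon bond breaks, a carbon-hydrogen bond breaks and a carbon-oxygen single bond becomes a double bond. The class takes in which changing bonds share an atom and leaves out all else in a structure; in size the members go up to 10 non-hydrogen atoms. The reactant is an epoxide, a three-membered ring of O5, C1 and C2, with a cyclopropyl group on C2. As drawn, C2 is a stereocentre: it carries that group, one hydrogen, O5 and C1. C1 is the methylene end of the ring: it carries O5, C2 and two hydrogens, and H1 is one of those two. The reactant has no formal charge on any atom. In the step, C1-H1 breaks and C2-H1 forms, which hands H1 from one ring carbon to the other. C2-C1 breaks in the same step and opens the epoxide between its two carbons. C1-O5 rises to a double bond. The product is open at that point: O5 now bears a cyclopropylmethyl group through C2 and a double bond to C1, with a formal positive charge on O5. C2 bears the cyclopropyl group, O5 and two hydrogens, the former H1 among them. C1 bears one hydrogen and a formal negative charge. At the saddle point, three of the four named atoms form a ring, and the other labelled atom lies outside it. The two barriers are taken from the minimum at the reactant end of the path; one level serves throughout, B3LYP-D3(BJ)/def2-SVP, for geometries and harmonic frequencies too; free energies are for an ideal gas at 1 atm, 298.15 K; in this class one molecule passes through the saddle point. To reach a free energy of activation the electronic barrier is corrected for zero-point energy, for thermal enthalpy and, through minus the temperature times its change, for entropy. This step's barrier: 80.8 kcal/mol in electronic energy, 77.3 kcal/mol in free energy; the correction is -3.5 kcal/mol. By itself the entropy term is -0.2 kcal/mol: on one molecule's way to the saddle point, translation and nearly all rotation stay as they were. 199 steps counted for the class: a median correction of -4.2 kcal/mol, four in five between -6.1 kcal/mol and -3.2 kcal/mol; this step's correction lies inside that range. To estimate a further step of this class, take 4.2 kcal/mol off its electronic barrier and expect to be within 1.9 kcal/mol, as for at least four in five counted steps. Here: 80.8 kcal/mol less 4.2 kcal/mol leaves 76.6 kcal/mol, against 77.3 kcal/mol computed: 0.7 kcal/mol apart, inside the margin.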